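Bonds to make and break, by label, in `Cl[C:3]#[N+:6][N-:9]c1ccccc1.c1csc([CH:5]=[O:4])c1>>Cl[C:3]1=[N:6][N:9](c2ccccc2)[C@@H:5](c2cccs2)[O:4]1`: C3-O4 and N9-C5 are the two new bonds on the product side.

The step drawn here, read from left to right, is a 1,3-dipolar cycloaddition of a nitrile imine to a carbonyl group.

The left side holds two molecules. The nitrile imine is a chain of three atoms, C3, N6 and N9. C3 carries a chlorine and a triple bond to N6, N6 has a formal plus charge, and N9 has a formal minus charge and a phenyl group. Its partner is an aldehyde on a thiophene ring: the aldehyde carbon C5 carries one hydrogen and a double bond to O4, and it is joined to the ring carbon next to sulfur.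

The right side is one molecule with no formal charges, built on a five-membered ring of O4, C3, N6, N9 and C5. No drawn bond is gone outright. C3-N6 is a double bond on this side, and O4-C5 drops to a single bond. C3 now bears the chlorine, O4 and N6, with O4 bridging it to C5. N9 bears the phenyl group, N6 and C5. C5 has four different neighbours, namely hydrogen, the thiophene ring, O4 and N9, which makes it a stereocentre, and the product is drawn as one enantiomer.

Electronic energies in the gas phase are used throughout; both levels are run on one set of geometries, from B3LYP-D3(BJ)/def2-SVP; by reaction energy is meant the difference between the separate, relaxed molecules of the two sides.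

This step's reaction energy is -50.2 kcal/mol at B3LYP-D3(BJ)/def2-SVP and -43.8 kcal/mol at B3LYP-D3(BJ)/def2-TZVP: the reaction energy shifts by +6.4 kcal/mol.

Among the 67 steps counted for this class, the median shift is +6.4 kcal/mol, with eight of ten between +5.2 kcal/mol and +7.9 kcal/mol; this step is among those counted and lies inside that span.

For a further step of this class, add 6.4 kcal/mol to its reaction energy at B3LYP-D3(BJ)/def2-SVP to estimate the one at B3LYP-D3(BJ)/def2-TZVP, give or take 1.5 kcal/mol (how far that span reaches from its median); what the margin covers is the shift's spread among the counted steps, not the error of either level.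

On this step -50.2 kcal/mol plus 6.4 kcal/mol gives -43.8 kcal/mol, which is the value computed at B3LYP-D3(BJ)/def2-TZVP to the tenth. With the geometries unchanged, a better level, ωB97M-V/def2-TZVP, gives this step a reaction energy of -58.5 kcal/mol.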